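`C[N+:8](C)([C@@H:2](C(=O)C(F)(F)F)[CH3:7])[O-:6]`

How high is the barrier for this step, and where does H7 stand at the transition state: `C[N+:8](C)([C@@H:2](C(=O)C(F)(F)F)[CH3:7])[O-:6]>>O=C(C(F)(F)F)[CH:2]=[CH2:7].C[N:8](C)[OH:6]`?

Let us begin with what the forecaster had in front of it. It could see the reactant `[CH3:7][C@H:2](C(=O)C(F)(F)F)[N+:8](C)(C)[O-:6]` and the two products `[CH2:7]=[CH:2]C(=O)C(F)(F)F` and `C[N:8](C)[OH:6]`. It was also given the bonds that change: H7-O6 forms, H7-C7 and C2-N8 break, and C7-C2 rises to a double bond. It could see no energy, no length and no bond order.

The drawing itself already tells you a good deal. N8 carries a positive formal charge and O6, bonded to it, a negative one. N8 also holds two methyl groups and C2. C2 bears the trifluoroacetyl group and the methyl carbon C7, and H7 is one of the hydrogens on C7.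

Now follow the forecaster's reasoning. The forecaster pictured O6 taking H7 from C7 in the same transition state in which C2-N8 would break. It expected the trifluoroacetyl group to make positive character at C2 harder to develop and thereby to slow the cleavage of C2-N8. It also expected the new double bond to be conjugated with the carbonyl. That conjugation should be partly present in the s-cis transition state and should lower it. The forecaster judged that removing H7 from a methyl carbon would be no especially easy transfer. The forecaster weighed these effects against one another to reach a single figure for the barrier.

For the geometry, the forecaster reasoned that H7 would stand roughly midway between C7 and O6. It expected H7 to lie slightly nearer O6 since the transfer should run ahead of the carbon-nitrogen cleavage. The forecaster judged that C2-N8 would be partly broken and that the transition state would be central.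

Now we can turn to the calculation, taking the energy first. The level is ωB97M-V/def2-TZVP//B3LYP-D3(BJ)/def2-SVP in the gas phase and the energies are given in electronic energy with zero-point energy, unless something else is named; a barrier is counted from the reactant at its lowest located minimum. On the geometries optimised at B3LYP-D3(BJ)/def2-SVP, the saddle point's and those of the minima on both sides, the barrier in electronic energy with zero-point energy above the reactant at its lowest located minimum in the gas phase comes to 7.6 kcal/mol at B3LYP-D3(BJ)/def2-SVP, 10.7 kcal/mol at B3LYP/6-31G(d), 11.2 kcal/mol at B3LYP-D3(BJ)/6-31G(d), 16.5 kcal/mol at ωB97X-D/6-311+G(d,p) and 20.5 kcal/mol at ωB97M-V/def2-TZVP. The blind forecast of 23.0 kcal/mol for the barrier in electronic energy with zero-point energy above the reactant at its lowest located minimum at ωB97M-V/def2-TZVP//B3LYP-D3(BJ)/def2-SVP in the gas phase lies 2.5 kcal/mol over the calculated value. For the whole step, the calculation has a 3.4 kcal/mol reaction energy in electronic energy with zero-point energy between the separate, relaxed molecules of the two sides at ωB97M-V/def2-TZVP//B3LYP-D3(BJ)/def2-SVP in the gas phase.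

Next comes the saddle point, which has a single imaginary frequency of 844i cm-1. Of the stretching of the three forming and breaking bonds in the imaginary mode, H7-O6 makes up 57%. Of the stretching of the three forming and breaking bonds in the imaginary mode, H7-C7 makes up 42%. Of the stretching of the three forming and breaking bonds in the imaginary mode, C2-N8 makes up 0%.

Take the bonds to H7 one at a time, starting from the carbon. The optimised structures have H7-C7 measuring 1.10 Å at the reactant end of the path and H7-C7 measuring 1.29 Å at the transition state. The forecast of 1.36 Å for H7-C7 is 0.07 Å longer than the calculated value and counts as a hit.

Move across to the oxygen. The path closes with H7-O6 measuring 0.99 Å at the product end of the path, and the saddle point has H7-O6 measuring 1.30 Å at the transition state. On this distance, the forecast of 1.25 Å for H7-O6 is 0.05 Å shorter than the calculated value and counts as a hit.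

The third bond to look at joins carbon to nitrogen. Here the computed path has C2-N8 measuring 1.60 Å at the reactant end of the path and C2-N8 measuring 2.33 Å at the transition state.

Lengths are one measure, and bond orders are another. The bond orders are of Wiberg's kind, in the IAO basis and the charges are IAO charges, at B3LYP-D3(BJ)/def2-SVP. The saddle point carries an H7-O6 bond order of 0.38 at the transition state and an H7-C7 bond order of 0.51. Beside them stand a C2-N8 bond order of 0.25 and a C7-C2 bond order of 1.33.

How far has each bond come? H7-O6 stands at 48% of its change in bond order, H7-C7 stands at 45% of its change in bond order, and C2-N8 stands at 69% of its change in bond order. H7-O6 and H7-C7 are about equally far along at the transition state, and at the transition state, C2-N8 is further along than H7-C7. The forecast that the transfer of H7 would run ahead of the carbon-nitrogen cleavage does not hold. The three forming and breaking bonds have made 54% of their change in bond order on average at the transition state, with a synchronicity of 0.86 at the transition state.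

That leaves the position of the transition state along the path. The blind forecast that the transition state would be central holds: the saddle point is central.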